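`[CH:7]#[CH:1].C1CCC([S:8][OH:2])C1>>C1CCC([S@@:8]([CH:1]=[CH2:7])=[O:2])C1`

`[CH:7]#[CH:1].c1cncc([S:8][OH:2])c1>>c1cncc([S@:8]([CH:1]=[CH2:7])=[O:2])c1`

The two reactions shown share their class: either one, taken from left to right as drawn, is a syn addition of a sulfenic acid to an alkyne over five centres, giving the vinyl sulfoxide.

What stays the same in both reactions is the reacting core. On the left-hand side of each stand two molecules: the alkyne, with C7 and C1 joined by a triple bond and a hydrogen on each carbon, and a sulfenic acid, in which S8 carries O2 and O2 carries H2. On the right-hand side of each stands one molecule, the vinyl sulfoxide, in which S8 bears O2 and the vinyl group. In both members two bonds form, C7-H2 and C1-S8, and one breaks, O2-H2. The former acid hydrogen H2 thus ends on C7, the methylene end of the vinyl group, and C1 is the carbon on sulfur. C7-C1, a triple bond on the left-hand side, is a double bond on the right-hand side, and the sulfur-oxygen bond, drawn single on the left-hand side, is drawn double on the right-hand side.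

The one group that is changed is the group on S8, on both sides of the reaction, directly on an atom whose bonds change. In the cyclopentyl member it is a saturated five-membered carbon ring. In the 3-pyridyl member it is a six-membered ring holding one nitrogen, with one ring carbon between that nitrogen and the carbon on S8.

Gas phase and electronic energy are common to the four reaction energies; right-hand side less left-hand side, taken between the separate, relaxed molecules of the two sides: that is either member's reaction energy; a difference of 1.0 kcal/mol or less is too close to call; above that, the lower reaction energy is the more negative or less positive one; the four numbers rest on the structures optimised at B3LYP-D3(BJ)/def2-SVP.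

Taken at B3LYP-D3(BJ)/def2-SVP, the reaction energy is -30.7 kcal/mol in the cyclopentyl member's case and -25.9 kcal/mol in the 3-pyridyl member's; the two differ by 4.8 kcal/mol, with the cyclopentyl member the lower.

At B3LYP-D3(BJ)/def2-TZVP, -35.7 kcal/mol is computed as the reaction energy of the cyclopentyl member, -32.6 kcal/mol as that of the 3-pyridyl member; the two differ by 3.1 kcal/mol, with the cyclopentyl member the lower.

Subtracting the cyclopentyl member's reaction energy from the 3-pyridyl member's gives the energy of a formal exchange: the 3-pyridyl member's reaction forwards, the cyclopentyl member's backwards.

The step from B3LYP-D3(BJ)/def2-SVP to B3LYP-D3(BJ)/def2-TZVP changes the reaction energy of the cyclopentyl member by -5.0 kcal/mol and that of the 3-pyridyl member by -6.7 kcal/mol; the difference between the two changes by 1.7 kcal/mol, from +4.8 kcal/mol to +3.1 kcal/mol.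

In this class, where 279 pairs of 200 reactions are counted, the median sizes are 5.9 kcal/mol for the shift of a reaction energy and 0.5 kcal/mol for the change of a difference; in eight pairs out of ten the change stays at 1.2 kcal/mol or less; a lower member is named at B3LYP-D3(BJ)/def2-SVP in 191 pairs; at B3LYP-D3(BJ)/def2-TZVP that member stays lower in 155, gives way in none, and the call is too close in 36; this pair was itself counted for the class.

On a further pair from this class, no correction is applied: the difference at B3LYP-D3(BJ)/def2-SVP is taken over at B3LYP-D3(BJ)/def2-TZVP, and eight times out of ten that misses by 1.2 kcal/mol or less; the lower member stays the lower in 155 of 191 pairs that can be ranked; a difference changes by 0.5 kcal/mol in the median, a reaction energy on its own shifts by 5.9 kcal/mol: at least twice as much; what is measured is the change of level, not the error of either level.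

The rule, applied to this pair, misses by 1.7 kcal/mol, outside the 1.2 kcal/mol allowed; and the cyclopentyl member keeps the lower reaction energy from B3LYP-D3(BJ)/def2-SVP to B3LYP-D3(BJ)/def2-TZVP.

How often such an estimate holds was counted on some computed cases of the class; for further cases it may hold less often.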